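`[CH:7]#[N+:9][S-:3].C=CC(=O)[CH:5]=[CH2:8]`

The bonds to make or rework are C7-C8, S3-C5, C7-N9 and C8-C5, all of them in this scheme: `[CH:7]#[N+:9][S-:3].C=CC(=O)[CH:5]=[CH2:8]>>C=CC(=O)[C@@H:5]1[S:3][N:9]=[CH:7][CH2:8]1`. The step drawn here, read from left to right, is a 1,3-dipolar cycloaddition of a nitrile sulfide to an alkene.

The first molecule is a chain of three heavy atoms. C7 carries one hydrogen and is triple-bonded to N9, N9 carries the formal plus charge, and S3 at the other end carries the formal minus charge and nothing else. The second molecule is a ketone with a vinyl group on each side of the carbonyl. One of these vinyl groups takes part: its C5 is attached to the carbonyl carbon and carries one hydrogen, and its C8 is a methylene end with two hydrogens. The carbonyl and the other vinyl group stay as drawn.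

The thing to check in a drawing like this is which end goes to which. Here the carbon end of the chain meets the methylene end, so C7-C8 forms, and the sulfur end meets the carbon beside the carbonyl, so S3-C5 forms. C7-N9 drops from a triple to a double bond, and C8-C5 drops to a single bond. The nitrogen-sulfur link stays in place.

New in the product is a five-membered ring of S3, N9, C7, C8 and C5, with a carbon-nitrogen double bond in it and neither formal charge left. C7 keeps its hydrogen and C8 its two, while C5, a stereocentre as drawn, now bears S3, C8, one hydrogen and the ketone with its remaining vinyl group.

Electronic energies in the gas phase, barriers from the complex of the two partners; both levels on geometries from B3LYP-D3(BJ)/def2-SVP. The two molecules first bind to a complex that lies 6.3 kcal/mol below them at M06-2X/def2-TZVP; from the separated molecules the saddle point stands at 4.0 kcal/mol: the barriers here count from the complex, where the climb starts. From M06-2X/def2-TZVP to ωB97M-V/def2-TZVP this step's barrier goes from 10.3 kcal/mol to 9.7 kcal/mol: by -0.6 kcal/mol. That move has a median of -0.9 kcal/mol in its class (667 steps computed alike) and runs from -1.5 kcal/mol to -0.3 kcal/mol in eight of ten: this step lies inside that span. Add the class's median to a barrier at M06-2X/def2-TZVP: in eight of ten or more of these steps the sum lay within 0.6 kcal/mol of the barrier at ωB97M-V/def2-TZVP; on a next step of the class allow for as much. For this step too the sum came within the allowance: 9.4 kcal/mol, 0.3 kcal/mol from its barrier at ωB97M-V/def2-TZVP; without the median added the miss is 0.6 kcal/mol; this step is itself among the 667 steps counted.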